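For the step `C[N:8]=[N+:5]=[N-:7].Fc1ccccc1[C:9]#[CH:4]>>C[n:8]1[n:5][n:7][cH:4][c:9]1-c1ccccc1F`, what does the barrier come to at each level of theory at hand, and what does each change of level do to it?

Two bonds have to be made, N8-C9 and N7-C4, and none is drawn as breaking. N8 carries the methyl group and C9 carries the fluorophenyl ring, so these two groups stand on neighbouring atoms of the product `C[n:8]1[n:5][n:7][cH:4][c:9]1-c1ccccc1F`. N7 is the terminal nitrogen of `C[N:8]=[N+:5]=[N-:7]`, and C4 is the alkyne carbon that bears hydrogen. The atoms N8, N5, N7, C4 and C9 make up the five-membered ring of the drawn product, and C9-C4, a triple bond in `C#Cc1ccccc1F`, stands in that ring as a ring bond. The step drawn here, read from left to right, is a 1,3-dipolar cycloaddition of an azide to an alkyne.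

The saddle point and the minima on both sides were optimised at B3LYP-D3(BJ)/def2-SVP, and every other level here is a single point on those geometries. At the saddle point the reacting atoms form a ring of five atoms. What does going from the geometry's own level to each of the others do to the barrier, and how high is the barrier at each? Unless something else is named, an energy here is an electronic energy at B3LYP-D3(BJ)/def2-SVP in the gas phase and a barrier is counted from the separated molecules.

Begin with a change of basis set alone, under the geometry's own functional. In electronic energy in the gas phase, the change from B3LYP-D3(BJ)/def2-SVP to B3LYP-D3(BJ)/def2-TZVP//B3LYP-D3(BJ)/def2-SVP raises the barrier, counted from the separated molecules, by 4.1 kcal/mol. The next change swaps the functional and keeps the original basis set. In electronic energy in the gas phase, the change from B3LYP-D3(BJ)/def2-SVP to ωB97X-D/def2-SVP//B3LYP-D3(BJ)/def2-SVP raises the barrier, counted from the separated molecules, by 3.9 kcal/mol. Two further levels pair that second functional with other basis sets. In electronic energy in the gas phase, the change from B3LYP-D3(BJ)/def2-SVP to ωB97X-D/def2-TZVP//B3LYP-D3(BJ)/def2-SVP raises the barrier, counted from the separated molecules, by 8.2 kcal/mol. In electronic energy in the gas phase, the change from B3LYP-D3(BJ)/def2-SVP to ωB97X-D/6-311+G(d,p)//B3LYP-D3(BJ)/def2-SVP raises the barrier, counted from the separated molecules, by 5.8 kcal/mol. A third functional closes the series, on the basis set just named. In electronic energy in the gas phase, the change from B3LYP-D3(BJ)/def2-SVP to M06-2X/6-311+G(d,p)//B3LYP-D3(BJ)/def2-SVP raises the barrier, counted from the separated molecules, by 5.7 kcal/mol.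

Now the barriers themselves, in the same order. The geometry's own level opens the series with a barrier of 12.9 kcal/mol at B3LYP-D3(BJ)/def2-SVP in the gas phase, in electronic energy, above the separated molecules. The change of basis set brings a barrier of 17.0 kcal/mol at B3LYP-D3(BJ)/def2-TZVP//B3LYP-D3(BJ)/def2-SVP in the gas phase, in electronic energy, above the separated molecules. With the second functional the calculation comes to a barrier of 16.8 kcal/mol at ωB97X-D/def2-SVP//B3LYP-D3(BJ)/def2-SVP in the gas phase, in electronic energy, above the separated molecules. Its next basis set gives a barrier of 21.1 kcal/mol at ωB97X-D/def2-TZVP//B3LYP-D3(BJ)/def2-SVP in the gas phase, in electronic energy, above the separated molecules. Then comes a barrier of 18.7 kcal/mol at ωB97X-D/6-311+G(d,p)//B3LYP-D3(BJ)/def2-SVP in the gas phase, in electronic energy, above the separated molecules. The third functional ends the row with a barrier of 18.6 kcal/mol at M06-2X/6-311+G(d,p)//B3LYP-D3(BJ)/def2-SVP in the gas phase, in electronic energy, above the separated molecules.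

How much energy lies between the two sides of the drawn reaction at each of these levels? The geometry's own level has a reaction energy of -75.2 kcal/mol at B3LYP-D3(BJ)/def2-SVP in the gas phase, in electronic energy, between the separate, relaxed molecules of the two sides. Its partner in the same functional has a reaction energy of -66.9 kcal/mol at B3LYP-D3(BJ)/def2-TZVP//B3LYP-D3(BJ)/def2-SVP in the gas phase, in electronic energy, between the separate, relaxed molecules of the two sides. The second functional opens with a reaction energy of -82.3 kcal/mol at ωB97X-D/def2-SVP//B3LYP-D3(BJ)/def2-SVP in the gas phase, in electronic energy, between the separate, relaxed molecules of the two sides. Next stands a reaction energy of -74.1 kcal/mol at ωB97X-D/def2-TZVP//B3LYP-D3(BJ)/def2-SVP in the gas phase, in electronic energy, between the separate, relaxed molecules of the two sides. After that the calculation has a reaction energy of -76.6 kcal/mol at ωB97X-D/6-311+G(d,p)//B3LYP-D3(BJ)/def2-SVP in the gas phase, in electronic energy, between the separate, relaxed molecules of the two sides. The third functional gives a reaction energy of -75.4 kcal/mol at M06-2X/6-311+G(d,p)//B3LYP-D3(BJ)/def2-SVP in the gas phase, in electronic energy, between the separate, relaxed molecules of the two sides.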